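`C/[N+:5]([CH2-:6])=[CH:4]\C#N.C1CC1[CH:7]=[CH2:1]`

C4-C7 and C6-C1 are the two bonds to be made in `C/[N+:5]([CH2-:6])=[CH:4]\C#N.C1CC1[CH:7]=[CH2:1]>>C[N:5]1[CH2:6][CH2:1][C@H:7](C2CC2)[C@@H:4]1C#N`. The step drawn here, read from left to right, is a 1,3-dipolar cycloaddition of an azomethine ylide to an alkene.

The left side holds two molecules. The first is the ylide, built on the three-atom unit C6, N5 and C4. N5 carries a methyl group and the formal positive charge, and a double bond joins it to C4. C6 is a methylene end with the formal negative charge. C4 bears one hydrogen and the cyano group. The second molecule is vinylcyclopropane: C7 bears one hydrogen and the cyclopropyl group, and its double bond runs to C1, a methylene end. Each new bond joins an end of the ylide to a carbon of the alkene: C4-C7 at the cyano-bearing end, C6-C1 at the methylene end. C7-C1 drops to a single bond. The double bond between N5 and C4 is drawn single on the product side. No bond between two atoms is gone on that side. The right side is one neutral molecule, a pyrrolidine, with a five-membered ring and no formal charges. The ring runs N5, C6, C1, C7, C4 and back to N5. C4 and C7 are drawn there as stereocentres.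

The comparison is of electronic energies in the gas phase; reaction energies are differences between the separate, relaxed molecules of the two sides; the geometries come from B3LYP-D3(BJ)/def2-SVP and stay the same at both levels. This step's reaction energy is -57.5 kcal/mol at B3LYP-D3(BJ)/def2-SVP and -65.3 kcal/mol at ωB97M-V/def2-TZVP; the shift is -7.8 kcal/mol. Over 449 counted steps of this class, the median shift is -6.9 kcal/mol and eight of ten fall between -8.5 kcal/mol and -5.0 kcal/mol; this step, one of those counted, lies inside that span. As to a further step of the class, its reaction energy at B3LYP-D3(BJ)/def2-SVP less 6.9 kcal/mol stands for the one at ωB97M-V/def2-TZVP, usually to within 1.9 kcal/mol (how far that span reaches from its median); that margin is on the change of level alone. On this step: -57.5 kcal/mol less 6.9 kcal/mol gives -64.4 kcal/mol, against -65.3 kcal/mol at ωB97M-V/def2-TZVP; the two values lie 0.9 kcal/mol apart, inside the margin.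

How often such an estimate holds was counted on some computed cases of the class; for further cases it may hold less often.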